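Start with the groups on the reacting atoms in `CC[N-:9]/[N+:4](C)=[N:3]/C.COC(=O)[CH:6]=[CH2:8]>>CC[N:9]1[N:4](C)[N:3](C)[C@@H:6](C(=O)OC)[CH2:8]1`. The step drawn here, read from left to right, is a 1,3-dipolar cycloaddition of an azimine to an alkene. In the azimine, three nitrogens stand in a chain. N9, at one end, carries an ethyl group and the formal negative charge. N4, in the middle, carries a methyl group and the formal positive charge. N3, at the other end, carries a methyl group and is drawn with a double bond to N4. The alkene partner is methyl acrylate. C6 is its substituted carbon, with one hydrogen and the methyl ester group, and the carbonyl carbon of that ester is joined directly to C6. C8 is the methylene end, with two hydrogens. The two oxygens of the ester and its methyl group stand outside the reacting atoms. Two bonds form in this step. N3-C6 forms, joining the methyl-bearing end of the chain to the ester-bearing carbon. N9-C8 forms, joining the ethyl-bearing end of the chain to the methylene end. In the same step N3-N4 drops to a single bond, and C6-C8 drops to a single bond. The product is a saturated ring of five atoms, three nitrogens in a row and two carbons, with no formal charge on any atom. Each of its nitrogens bears one alkyl group, and C6, with the ester group and one hydrogen, is drawn as a stereocentre of one defined hand. Gas phase, electronic energies, barriers from the separated molecules; the geometries come from B3LYP-D3(BJ)/def2-SVP. The transition state computed for this step is the endo one. At B3LYP/def2-SVP this step's barrier is 19.2 kcal/mol, at B3LYP-D3(BJ)/def2-SVP 8.8 kcal/mol: a move by -10.4 kcal/mol. Over 154 steps of the class, computed alike, that change has a median of -10.3 kcal/mol; its middle eight tenths run from -11.6 kcal/mol to -8.5 kcal/mol: this step lies inside that span. A next step of this class computed alike: its barrier at B3LYP/def2-SVP plus the class's median, give or take 1.8 kcal/mol, is what to expect at B3LYP-D3(BJ)/def2-SVP: it held in eight of ten or more of these steps. This step's own sum, 8.9 kcal/mol, misses its barrier at B3LYP-D3(BJ)/def2-SVP by 0.1 kcal/mol: within the allowance.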